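I start from the drawing: `Cl[C:4]1=[CH:7]C[CH:8]=[CH:1]1.N#Cc1cccc([CH:5]=[O:6])c1>>N#Cc1cccc([C@H:5]2[C@H:8]3C[C@H:7]([C:4](Cl)=[CH:1]3)[O:6]2)c1`. Chlorine sits on C4. C4 is bonded to C7 and C1 in a five-membered ring. C7 and C8 are the two ring carbons beside the methylene group. C5 is the carbonyl carbon, double-bonded to O6, and it carries a benzene ring with a cyano group. Two bonds form: C8-C5 and C7-O6. C1-C4 rises to a double bond. C8-C1 drops to a single bond. C4-C7 drops to a single bond. C5-O6 drops to a single bond. The step drawn here, read from left to right, is a hetero-Diels-Alder reaction of a diene with a heterodienophile.

How high is the climb? The forecaster reasoned that the carbonyl group would be a poor dienophile because its carbon-oxygen pi bond was strong. The cyano group should make C5 more electrophilic, which should lower the climb somewhat. The chlorine on C4 was expected to offset part of that help through inductive withdrawal. The forecaster thought the ring would hold C7 and C8 in the reactive geometry and keep the cost down. And the far end of the path? The forecaster reasoned that trading two pi bonds for two sigma bonds would be favorable. It reasoned that giving up the strong carbon-oxygen pi bond and the aryl group's conjugation with the carbonyl would leave less gain than an all-carbon cycloaddition.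

Now I fix my yardstick: the level is ωB97M-V/def2-TZVP//B3LYP-D3(BJ)/def2-SVP in the gas phase, the energies are given in electronic energy and a barrier is counted from the separated molecules, unless something else is named. The transition state computed for this step is the exo one; the endo one lies lower in energy. The calculation gives a barrier of 21.5 kcal/mol at ωB97M-V/def2-TZVP//B3LYP-D3(BJ)/def2-SVP in the gas phase, in electronic energy, above the separated molecules. The blind forecast of 23.0 kcal/mol for the barrier in electronic energy above the separated molecules at ωB97M-V/def2-TZVP//B3LYP-D3(BJ)/def2-SVP in the gas phase lies 1.5 kcal/mol over the calculated value and counts as a hit.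

I commit to that number and move through the other kinds of energy. Zero-point motion comes next, and I write down a barrier of 23.3 kcal/mol at ωB97M-V/def2-TZVP//B3LYP-D3(BJ)/def2-SVP in the gas phase, in electronic energy with zero-point energy, above the separated molecules. The enthalpy of activation is the heat content of the saddle point minus that of the separated molecules, with vibrational and thermal energy included. I note a barrier of 22.6 kcal/mol at ωB97M-V/def2-TZVP//B3LYP-D3(BJ)/def2-SVP in the gas phase, in enthalpy, above the separated molecules. Free energy is the next switch, and it brings a barrier of 36.7 kcal/mol at ωB97M-V/def2-TZVP//B3LYP-D3(BJ)/def2-SVP in the gas phase, in free energy (harmonic, 1 atm), above the separated molecules. The low modes get their own treatment in a barrier of 37.7 kcal/mol at ωB97M-V/def2-TZVP//B3LYP-D3(BJ)/def2-SVP in the gas phase, in free energy (low modes after Grimme, 1 atm), above the separated molecules. The standard state is my last switch, and I take a barrier of 34.8 kcal/mol at ωB97M-V/def2-TZVP//B3LYP-D3(BJ)/def2-SVP in the gas phase, in free energy (harmonic, 1 M), above the separated molecules. Its partner is a barrier of 35.8 kcal/mol at ωB97M-V/def2-TZVP//B3LYP-D3(BJ)/def2-SVP in the gas phase, in free energy (low modes after Grimme, 1 M), above the separated molecules.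

Now I go to where the step leads. The step lands on a reaction energy of -10.6 kcal/mol at ωB97M-V/def2-TZVP//B3LYP-D3(BJ)/def2-SVP in the gas phase, in electronic energy, between the separate, relaxed molecules of the two sides. The blind forecast of -13.0 kcal/mol for the reaction energy in electronic energy between the separate, relaxed molecules of the two sides at ωB97M-V/def2-TZVP//B3LYP-D3(BJ)/def2-SVP in the gas phase lies 2.4 kcal/mol under the calculated value. I also record a reaction energy of -3.2 kcal/mol at ωB97M-V/def2-TZVP//B3LYP-D3(BJ)/def2-SVP in the gas phase, in electronic energy, between the minima at the two ends of the path. I finish with a reaction energy of 2.7 kcal/mol at B3LYP-D3(BJ)/def2-SVP in the gas phase, in electronic energy, between the minima at the two ends of the path.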